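Student: How high is the barrier for this step, if one saddle point can be quoted as several numbers?

Tutor: Start with the groups on the reacting atoms in `CO[C@:6]12[CH:9]=[CH:7][C@H:2]([CH2:3][CH2:8]1)[C:1](C#N)=[C:11]2C#N>>CO[c:6]1[cH:9][cH:7][cH:2][c:1](C#N)[c:11]1C#N.[CH2:3]=[CH2:8]`. A methoxy group sits on C6, which is a bridgehead and one end of the bond C6-C8. The other bridgehead, C2, carries a hydrogen. Cyano groups sit on C1 and C11, the carbons next to those bridgeheads. The bridge of C3 and C8 is saturated and carries hydrogens alone.

Two bonds break, C6-C8 and C2-C3. Then C3-C8 rises to a double bond, and that pair of carbons leaves as ethylene. The carbons C6, C9, C7, C2, C1 and C11 end up in a benzene ring.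

The step drawn here, read from left to right, is a retro-Diels-Alder loss of an alkene from a bicyclooctadiene to an arene.

From these structures, the forecaster reasoned that the new benzene ring and the opened cage should carry the step downhill. The forecaster expected a climb all the same, since two sigma bonds would have to stretch before the ring is complete. The methoxy group and the two cyano groups should trim that climb.

Now let us put figures on the step. The setting, unless another is named: electronic energy, ωB97M-V/def2-TZVP//B3LYP-D3(BJ)/def2-SVP, the gas phase, with a barrier measured from the reactant at its lowest located minimum.

The calculation gives a 34.1 kcal/mol barrier at ωB97M-V/def2-TZVP//B3LYP-D3(BJ)/def2-SVP in the gas phase, in electronic energy, above the reactant at its lowest located minimum. The blind forecast of 42.0 kcal/mol for the barrier in electronic energy above the reactant at its lowest located minimum at ωB97M-V/def2-TZVP//B3LYP-D3(BJ)/def2-SVP in the gas phase lies 7.9 kcal/mol over the calculated value.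

Next comes your question of where the count begins. The path has its own reactant end, and that minimum is a second starting point. Counted from there, the same saddle point stands at a 32.7 kcal/mol barrier at ωB97M-V/def2-TZVP//B3LYP-D3(BJ)/def2-SVP in the gas phase, in electronic energy, above the minimum at the reactant end of the path.

Now keep the geometries and change the method of the energy. On the geometries optimised at B3LYP-D3(BJ)/def2-SVP, the saddle point's and those of the minima on both sides, the barrier in electronic energy above the reactant at its lowest located minimum in the gas phase comes to 27.2 kcal/mol at B3LYP-D3(BJ)/def2-SVP, 28.1 kcal/mol at B3LYP/6-31G(d), 31.7 kcal/mol at M06-2X/6-311+G(d,p), 32.6 kcal/mol at PBE0-D3(BJ)/def2-SVP and 34.1 kcal/mol at ωB97M-V/def2-TZVP.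

Each of these values can be set against the one from the level of the geometries. For a first comparison, from B3LYP-D3(BJ)/def2-SVP to B3LYP/6-31G(d)//B3LYP-D3(BJ)/def2-SVP the barrier, counted from the reactant at its lowest located minimum, moves by 0.9 kcal/mol: the two values count as about the same; both barriers are in electronic energy in the gas phase. Turning to the second, from B3LYP-D3(BJ)/def2-SVP to M06-2X/6-311+G(d,p)//B3LYP-D3(BJ)/def2-SVP the barrier, counted from the reactant at its lowest located minimum, rises by 4.5 kcal/mol; both barriers are in electronic energy in the gas phase. In the third comparison, from B3LYP-D3(BJ)/def2-SVP to PBE0-D3(BJ)/def2-SVP//B3LYP-D3(BJ)/def2-SVP the barrier, counted from the reactant at its lowest located minimum, rises by 5.4 kcal/mol; both barriers are in electronic energy in the gas phase.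

That leaves the place where the step leads. The path ends with a -2.7 kcal/mol reaction energy at ωB97M-V/def2-TZVP//B3LYP-D3(BJ)/def2-SVP in the gas phase, in electronic energy, between the minima at the two ends of the path. The same two ends also carry a -7.9 kcal/mol reaction energy at B3LYP-D3(BJ)/def2-SVP in the gas phase, in electronic energy, between the minima at the two ends of the path. The step also has a 2.2 kcal/mol reaction energy at ωB97M-V/def2-TZVP//B3LYP-D3(BJ)/def2-SVP in the gas phase, in electronic energy, between the separate, relaxed molecules of the two sides. The blind forecast of -29.0 kcal/mol for the reaction energy in electronic energy between the separate, relaxed molecules of the two sides at ωB97M-V/def2-TZVP//B3LYP-D3(BJ)/def2-SVP in the gas phase lies 31.2 kcal/mol under the calculated value.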